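What happens to the barrier of this step when the kind of calculation changes, and what can I carry over to a next step of the same class?

Start with what sits at the atoms that react. The sulfide `C[S:4]C(F)(F)F` has its sulfur, S4, bonded to two carbons: that of a methyl group and that of a trifluoromethyl group, which bears three fluorines. As drawn, S4 is neutral and carries two substituents. The peracid `CC(C)[C:9](=[O:2])[O:7][OH:3]` has an isopropyl group on its carbonyl carbon, C9. C9 is double-bonded to O2 and single-bonded to O7. O7 is bonded to O3, and O3 bears the hydrogen H3. Written as one reaction, with the same labels, the step is `C[S:4]C(F)(F)F.CC(C)[C:9](=[O:2])[O:7][OH:3]>>C[S@@:4](C(F)(F)F)=[O:3].CC(C)[C:9]([OH:2])=[O:7]`. The step drawn here, read from left to right, is an oxidation of a sulfide or thiophene at sulfur by a peracid.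

Now take the bonds one molecule at a time. Two bonds form and two break. O3-O7 breaks, and O3 parts from the peracid. O3-H3 breaks as well, and O3 ends up bare of hydrogen. The new bond S4-O3 gives sulfur a third substituent in `C[S@:4](=[O:3])C(F)(F)F`, where S4 bears the oxygen O3, the methyl group and the trifluoromethyl group, and is drawn with a defined configuration. The other product is the carboxylic acid `CC(C)[C:9](=[O:7])[OH:2]`. H3 has gone over to O2, in the new bond H3-O2, and O2 is now the hydroxyl oxygen. C9-O2 drops to a single bond, and O7-C9 rises to a double bond, which makes O7 the carbonyl oxygen. The isopropyl group stays on C9.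

On geometries from B3LYP-D3(BJ)/def2-SVP throughout: electronic energies in the gas phase, with barriers from the separated molecules. Between B3LYP/def2-SVP and B3LYP-D3(BJ)/def2-SVP this step's barrier moves by -3.5 kcal/mol: from 16.5 kcal/mol to 13.0 kcal/mol. Its class, 68 steps computed alike, has a median of -3.8 kcal/mol for that change, with eight of ten from -5.6 kcal/mol to -3.2 kcal/mol: this step lies inside that span. What to allow for on a next step of this class computed alike: 1.8 kcal/mol around the barrier at B3LYP/def2-SVP with the class's median added, as in eight of ten or more of these steps. For this step the sum is 12.7 kcal/mol and the barrier at B3LYP-D3(BJ)/def2-SVP 13.0 kcal/mol: 0.3 kcal/mol apart, within the allowance; with nothing added the two barriers lie 3.5 kcal/mol apart; this step is itself among the 68 steps counted.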